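Question: what does the step `CCO[C@@H:3](C)[CH2:4][O:8][C:2](C)=[O:6]>>CCO[C:3](C)=[CH2:4].C[C:2](=[O:8])[OH:6]` do along its path, and how high is its barrier?

Answer: on the left, C3 carries an ethoxy group, a methyl group and H3, and it is bonded to the methylene carbon C4. C4 carries O8, the ester oxygen of an acetate group. O8 is bonded to the carbonyl carbon C2, and C2 bears the carbonyl oxygen O6 and a methyl group. On the right stand the enol ether `C=C(C)OCC` and acetic acid `CC(=O)O`.

As drawn, from left to right, this step is an ester pyrolysis (syn elimination of an acid from a carboxylic or carbonic ester).

As drawn, H3-O6 forms, while H3-C3 and C4-O8 break. C3-C4 rises to a double bond, O8-C2 rises to a double bond, and C2-O6 drops to a single bond. At the transition state the reacting atoms form a ring of six atoms: H3, C3, C4, O8, C2 and O6.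

The forecaster reasoned that C4 would take on cation-like character as it lost O8. An unbranched methylene should have nothing to lean on, and that should push the barrier up. The ethoxy oxygen on C3 should feed electron density into the developing double bond, and that should trim the barrier. The forecaster judged this help to be indirect. From both effects the forecaster inferred a single estimate of the barrier. The forecaster reasoned that H3-C3 would loosen before H3-O6 was substantially made. The transition state should sit roughly midway. The whole path should run as one continuous stage through a single saddle.

Now to the calculation. The setting, unless another is named: electronic energy, B3LYP-D3(BJ)/def2-SVP, the gas phase, with a barrier measured from the minimum at the reactant end of the path. Bond orders are Wiberg bond orders in the IAO basis and charges are IAO charges.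

For C4-O8, H3-C3 and H3-O6 on the climb, once 51% of the stretch of the path in which the bonds change lies behind, the electronic energy at B3LYP-D3(BJ)/def2-SVP in the gas phase has come to 44.4 kcal/mol above the minimum at the reactant end of the path; H3-O6 measures 1.58 Å (bond order 0.12), H3-C3 measures 1.11 Å (0.75), C4-O8 measures 1.89 Å (0.66).

Where does the transition state lie? The transition state is reached at 69% of the stretch of the path in which the bonds change.

How high is the saddle? The calculation gives a barrier of 56.8 kcal/mol above the minimum at the reactant end of the path, in electronic energy at ωB97M-V/def2-TZVP//B3LYP-D3(BJ)/def2-SVP in the gas phase. On the path itself, the climb comes out as a barrier of 51.4 kcal/mol above the minimum at the reactant end of the path, in electronic energy at B3LYP-D3(BJ)/def2-SVP in the gas phase. The blind forecast of 46.0 kcal/mol for the barrier in electronic energy above the minimum at the reactant end of the path at B3LYP-D3(BJ)/def2-SVP in the gas phase was 5.4 kcal/mol too low.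

How far have the bonds moved at that point? The blind forecast that the transition state would be central holds: the three forming and breaking bonds have made 52% of their change in bond order at the transition state, on average: by that measure (under 40% early, over 60% late) it is central; where it lies on the way, in per cent of the stretch, is another measure.

In what sequence do H3-C3, H3-O6 and C4-O8 change? H3-C3 has made half of its change by 69% of the stretch of the path in which the bonds change; H3-O6 has made half of its change by 70% of that stretch; C4-O8 has made half of its change by 64% of that stretch. The blind forecast that H3-C3 would change before H3-O6 along the path stays open: the calculation does not settle it.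

As to the profile, the forecast that the path would run in one stage holds: the path runs in one stage.

Beyond the saddle, for H3 and O8, once 74% of the stretch of the path in which the bonds change lies behind, the electronic energy at B3LYP-D3(BJ)/def2-SVP in the gas phase has come to 49.2 kcal/mol above the minimum at the reactant end of the path; H3-O6 measures 1.20 Å (bond order 0.50), H3-C3 measures 1.45 Å (0.31), C4-O8 measures 2.05 Å (0.24).

At 74% of that stretch the path is not yet at its end: the energy there lies 42.1 kcal/mol above the minimum at the product end of the path. The calculation gives a reaction energy of 7.1 kcal/mol between the minima at the two ends of the path, in electronic energy at B3LYP-D3(BJ)/def2-SVP in the gas phase.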